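In the labelled reaction `C[N-:9][N+:3]#[C:7]C(F)(F)F.COC[CH:4]=[CH2:1]>>COC[C@@H:4]1[C:7](C(F)(F)F)=[N:3][N:9](C)[CH2:1]1`, the bonds that have to be made are C7-C4 and N9-C1, and none of the drawn bonds has to be broken outright. The step drawn here, read from left to right, is a 1,3-dipolar cycloaddition of a nitrile imine to an alkene. The nitrile imine `C[N-:9][N+:3]#[C:7]C(F)(F)F` brings a chain of three reacting atoms: N9, N3 and C7. N9 carries the formal negative charge and a methyl group. N3 carries the formal positive charge and is joined to N9 by a single bond and to C7 by a triple bond. C7 bears a trifluoromethyl group and no hydrogen. The alkene `COC[CH:4]=[CH2:1]` brings two reacting atoms, C4 and C1, joined by a double bond. C1 is a methylene end with two hydrogens. C4 carries one hydrogen and a methoxymethyl group, in which a methylene links C4 to the ether oxygen and a methyl group stands on that oxygen. The pairing as drawn joins C7 to C4 and N9 to C1, so the carbon end of the chain takes the substituted alkene carbon and the nitrogen end takes the methylene end. Both new bonds belong to the same step, and at the saddle point the reacting atoms form a ring of five atoms. C7-N3 drops to a double bond, and C4-C1 drops to a single bond. The bonds within the trifluoromethyl group, the methoxymethyl group and the methyl group on N9 stay as drawn, and no atom is lost. The product `COC[C@@H:4]1[C:7](C(F)(F)F)=[N:3][N:9](C)[CH2:1]1` carries no formal charges and holds a new ring of five atoms, closed through C4, C7, N3, N9 and C1. In that ring C7 now bears a double bond to N3, N9 a bond to the methylene C1, and C4 is a stereocentre drawn with one defined configuration. In this class two molecules meet at the saddle point; level, geometries and harmonic frequencies: B3LYP-D3(BJ)/def2-SVP; ideal gases, 298.15 K, 1 atm each; barriers count from the separated molecules. From electronic to Gibbs free energy a barrier adds three changes: zero-point energy, thermal enthalpy, and entropy times minus the temperature. The barrier goes from 2.0 kcal/mol in electronic energy to 17.2 kcal/mol in free energy: by +15.2 kcal/mol. Two molecules become one unit at the saddle point, so free motion turns into vibration: the entropy term alone comes to +14.5 kcal/mol. Over 176 counted reactions of the class: a median of +13.2 kcal/mol, +12.5 kcal/mol to +14.3 kcal/mol for four in five; here it lies over that range. Adding 13.2 kcal/mol to the electronic barrier of each of these reactions gave the one in free energy to within 1.1 kcal/mol in at least four cases in five: the margin to keep. This reaction's own sum, 15.2 kcal/mol, misses the computed 17.2 kcal/mol by 2.0 kcal/mol: outside the margin.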